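`C[C:8](=O)[O:1]/[CH:6]=[CH:7]\[C:5](c1ccco1)=[O:9]`

On seeing the two structures, the forecaster thought of the oxygens O1 and O9 and of the five-atom chain that would link them. The step as drawn is `C[C:8](=O)[O:1]/[CH:6]=[CH:7]\[C:5](c1ccco1)=[O:9]>>C[C:8](=O)[O:9]/[C:5](c1ccco1)=[CH:7]\[CH:6]=[O:1]`. As drawn, from left to right, this step is a 1,5-shift of an acyl group between the two oxygens of an enol ester of a 1,3-dicarbonyl compound. In the reactant, C8 is bonded to O1 and carries the methyl group and a carbonyl oxygen of its own. From O1 a chain runs through C6 and C7 to C5, which bears the furan ring and the ketone oxygen O9. C6 and C7 are joined by a double bond, C7 and C5 by a single bond, and C5 and O9 by a double bond. In the product, C5 carries O9, the furan ring and a double bond to C7, and C6 is an aldehyde carbon with O1 as its oxygen. O9-C8 forms and O1-C8 breaks. C5-C7 rises to a double bond and C6-O1 rises to a double bond, while O9-C5 and C7-C6 drop to single bonds. The methyl group and the furan ring keep their bonds.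

The forecaster reasoned that the acetyl carbon C8 could bridge the two ends of the chain. It reasoned that a lone pair of O9 should attack C8 and that the double bonds would shift along the chain. The forecaster pictured a tetrahedral acetyl carbon bound to both oxygens at the saddle point. The forecaster judged the two oxygens chemically similar. The forecaster reasoned that bond making and bond breaking should be matched because both oxygens would end as ester or carbonyl oxygens of comparable type. The forecaster concluded that the transition state should be central. Both partial bonds to C8 were expected to be long. The forecaster assumed that the passage through a tetrahedral carbon would cost energy, and it reasoned that nothing would stabilize the charge separation without a solvent.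

The optimised geometries come next. The bond to be broken enters with O1-C8 measuring 1.40 Å at the reactant end of the path. On the other side stands O9-C8 measuring 1.39 Å at the product end of the path. The saddle point has O9-C8 measuring 1.76 Å at the transition state, and the forecast of 1.95 Å for O9-C8 is 0.19 Å longer than the calculated value. The departing partner at that saddle point shows O1-C8 measuring 1.77 Å. The forecast of 1.95 Å for O1-C8 is 0.18 Å longer than the calculated value. Set side by side, O9-C8 at the transition state, 1.76 Å, and O1-C8, 1.77 Å, are about the same.

Lengths alone leave the electronic changes open. The charges are IAO charges and the bond orders are of Wiberg's kind, in the IAO basis, at B3LYP-D3(BJ)/def2-SVP. At the saddle point the reacting pair appears as O9-C8 with a bond order of 0.46 at the transition state and O1-C8 with a bond order of 0.45. Along the chain one finds C5-C7 with a bond order of 1.31 and C6-O1 with a bond order of 1.43. The remaining two bonds of the chain appear as O9-C5 with a bond order of 1.36 and C7-C6 with a bond order of 1.40. Progress along the path can be read for each of the reacting pair: O9-C8 has covered 47% of the way to its product bond order, and O1-C8 has covered 53% of the way to its product bond order. On average the two forming and breaking bonds stand at 50% of their change in bond order. As for where the saddle point stands on the path, the blind forecast that the transition state would be central holds: the saddle point is central. The calculation assigns it a synchronicity of 0.94 at the transition state. Along the path the bonds change in one stage. The charges start with O9 with a charge of -0.45 e at the reactant end of the path, O1 with a charge of -0.32 e and C8 with a charge of 0.55 e. They continue with O9 with a charge of -0.41 e at the transition state, O1 with a charge of -0.38 e and C8 with a charge of 0.55 e.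

The energies remain. Energies are given in electronic energy at PBE0-D3(BJ)/def2-SVP//B3LYP-D3(BJ)/def2-SVP in the gas phase, unless something else is named, and a barrier is counted from the reactant at its lowest located minimum. The overall balance of the step is a reaction energy of 1.6 kcal/mol in electronic energy between the separate, relaxed molecules of the two sides at PBE0-D3(BJ)/def2-SVP//B3LYP-D3(BJ)/def2-SVP in the gas phase. Four continuum treatments of the surroundings were applied to the climb. Going from the gas phase to a conductor-like polarizable continuum model of acetonitrile at B3LYP-D3(BJ)/def2-SVP, in electronic energy, raises the barrier, counted from the reactant at its lowest located minimum, by 1.4 kcal/mol, and going from the gas phase to the SMD (solvation model based on density) continuum model of acetonitrile at B3LYP-D3(BJ)/def2-SVP, in electronic energy, moves the barrier, counted from the reactant at its lowest located minimum, by 0.4 kcal/mol, which counts as about the same. Going from the gas phase to a conductor-like polarizable continuum model of toluene at B3LYP-D3(BJ)/def2-SVP, in electronic energy, moves the barrier, counted from the reactant at its lowest located minimum, by 0.8 kcal/mol, which counts as about the same, and going from the gas phase to the SMD (solvation model based on density) continuum model of toluene at B3LYP-D3(BJ)/def2-SVP, in electronic energy, moves the barrier, counted from the reactant at its lowest located minimum, by 0.1 kcal/mol, which counts as about the same. Isolated molecules then serve for the comparison of methods. With the saddle point and the minima on both sides kept as optimised at B3LYP-D3(BJ)/def2-SVP, the barrier in electronic energy above the reactant at its lowest located minimum in the gas phase comes to 13.6 kcal/mol at B3LYP-D3(BJ)/def2-SVP, 13.7 kcal/mol at B3LYP-D3(BJ)/6-31G(d), 17.2 kcal/mol at ωB97X-D/def2-SVP, 18.1 kcal/mol at ωB97X-D/def2-TZVP and 14.4 kcal/mol at PBE0-D3(BJ)/def2-SVP. The blind forecast of 31.0 kcal/mol for the barrier in electronic energy above the reactant at its lowest located minimum at PBE0-D3(BJ)/def2-SVP//B3LYP-D3(BJ)/def2-SVP in the gas phase lies 16.6 kcal/mol over the calculated value.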